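I start with the drawing. `C[N+:8](=[CH2:1])[CH2-:6]` carries a methyl group on N8, and its two end carbons, C1 and C6, carry only hydrogens. `C/[CH:5]=[CH:4]\OC(F)(F)F` is an alkene with a methyl group on C5 and a trifluoromethoxy group on C4. These two groups stand cis across C5-C4. I write the whole change out: `C[N+:8](=[CH2:1])[CH2-:6].C/[CH:5]=[CH:4]\OC(F)(F)F>>C[N:8]1[CH2:1][C@@H:5](C)[C@@H:4](OC(F)(F)F)[CH2:6]1`.

Now the bonds. C1-C5 forms and C6-C4 forms, so two new carbon-carbon bonds appear. C5-C4 drops to a single bond, and so does C1-N8. I walk the product ring: N8, C1, C5, C4, C6, and back to N8. Five atoms. The methyl group stays on C5, the trifluoromethoxy group stays on C4, and N8 keeps its own methyl group.

Where is the fork? Both paths make the same two bonds between the same atoms. I can tell them apart by the approach, exo or endo. The exo path ends in `C[C@@H]1CN(C)C[C@@H]1OC(F)(F)F`. The endo path ends in `C[C@H]1CN(C)C[C@H]1OC(F)(F)F`. Both ring stereocentres are inverted from one drawing to the other, so I read the two as mirror images. Each path gives both enantiomers, so the hand drawn for each is arbitrary.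

What should separate the two paths? The forecaster reasoned that in the endo arrangement the methyl and trifluoromethoxy groups would tuck in near N8. It reasoned that the oxygen lone pairs could make a weak attractive contact with the partly positive nitrogen. It thought that the methyl group on N8 would add repulsion there. The forecaster expected that the exo arrangement would leave only hydrogens near that nitrogen. The forecaster judged that relief from repulsion would outweigh the attraction. The forecaster expected that the exo path would have the lower barrier.

Now the energies: unless something else is named, barriers are counted from the separated molecules and given in electronic energy, in the gas phase, at ωB97M-V/def2-TZVP//B3LYP-D3(BJ)/def2-SVP. The two barriers: the blind forecast that the exo path would have the lower barrier does not hold: the barrier in electronic energy above the separated molecules at ωB97M-V/def2-TZVP//B3LYP-D3(BJ)/def2-SVP in the gas phase on the exo path, -0.1 kcal/mol, and that on the endo path, 0.8 kcal/mol, are about the same.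

I want the gap as one number. The barrier in electronic energy above the separated molecules at ωB97M-V/def2-TZVP//B3LYP-D3(BJ)/def2-SVP in the gas phase of the endo path and that of the exo path lie 0.9 kcal/mol apart, which counts as about the same. Can I pick a path here? The exo path and the endo path lie too close to name a winner.

One further pair of barriers comes from the method used for the geometries: the barrier in electronic energy above the separated molecules at B3LYP-D3(BJ)/def2-SVP in the gas phase on the exo path, -3.1 kcal/mol, and that on the endo path, -2.6 kcal/mol, are about the same. Then the product end of each path. The reaction energy in electronic energy between the separate, relaxed molecules of the two sides at ωB97M-V/def2-TZVP//B3LYP-D3(BJ)/def2-SVP in the gas phase on the exo path, -74.6 kcal/mol, and that on the endo path, -74.6 kcal/mol, are about the same.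

Now the saddle points. How far has each new bond come? Bond orders are Wiberg bond orders in the IAO basis, at B3LYP-D3(BJ)/def2-SVP. I begin with the exo path. At the exo transition state, C1-C5 and C6-C4 are about equally far along. Turning to the other path, C1-C5 and C6-C4 are about equally far along at the endo transition state. And where along the way does each transition state stand? The transition state is early in both paths. I set the two saddle points next to each other: the two paths are about the same in the mean share of their change in bond order that the two forming bonds have made, the share of its change in bond order that C1-C5 has made, the share of its change in bond order that C6-C4 has made and the synchronicity, all at the transition state.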